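`FC(F)(F)C(F)(F)[c:7]1cc[c:8]([O:1][CH2:2][CH:6]=[CH2:10])[cH:5][cH:4]1`

C5-C10 has to form and O1-C2 has to break, in the step as drawn: `FC(F)(F)C(F)(F)[c:7]1cc[c:8]([O:1][CH2:2][CH:6]=[CH2:10])[cH:5][cH:4]1>>FC(F)(F)C(F)(F)[C:7]1=[CH:4][C@@H:5]([CH2:10][CH:6]=[CH2:2])[C:8](=[O:1])C=C1`. As drawn, from left to right, this step is a Claisen-type [3,3]-sigmatropic rearrangement of an allyl vinyl or allyl aryl ether, sulfide or amine.

Reading the labels: the allyl chain of O1, C2, C6 and C10 hangs on C8 of the benzene ring, and the pentafluoroethyl group stands on C7, para to C8. C10 is the terminal methylene carbon of that chain, and C5 is a ring carbon next to C8. Now the rest of the drawing. C8-O1 rises to a double bond, and so does C2-C6. C6-C10 drops to a single bond. Inside the ring, C5-C8 and C5-C4 each drop to a single bond, while C4-C7 rises to a double bond. The product keeps its six-membered carbon ring, now with a ketone at C8 and with C5 carrying a hydrogen and the new allyl group. At the saddle point, six of the eight labelled atoms form a ring, boat in shape, and a bond that changes lies outside it.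

How high is the climb to that saddle point? And which number counts as "the barrier", when one saddle point can be quoted in several kinds of energy and at several levels?

Convention for these notes: barriers are counted from the reactant at its lowest located minimum; unless something else is named they are given in electronic energy, in the gas phase, at ωB97M-V/def2-TZVP//B3LYP-D3(BJ)/def2-SVP. The calculation gives the step a 45.3 kcal/mol barrier in electronic energy above the reactant at its lowest located minimum at ωB97M-V/def2-TZVP//B3LYP-D3(BJ)/def2-SVP in the gas phase.

Now walk through the kinds of energy. With zero-point energy, the step has a 43.5 kcal/mol barrier in electronic energy with zero-point energy above the reactant at its lowest located minimum at ωB97M-V/def2-TZVP//B3LYP-D3(BJ)/def2-SVP in the gas phase. Next comes a 43.3 kcal/mol barrier in enthalpy above the reactant at its lowest located minimum at ωB97M-V/def2-TZVP//B3LYP-D3(BJ)/def2-SVP in the gas phase. The harmonic route to free energy gives a 44.4 kcal/mol barrier in free energy (harmonic, 1 atm) above the reactant at its lowest located minimum at ωB97M-V/def2-TZVP//B3LYP-D3(BJ)/def2-SVP in the gas phase.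

Reminder to self: the Grimme treatment of low modes places each vibration's entropy between that of a harmonic oscillator and that of a free rotor, nearer the rotor for a softer vibration, and it leaves zero-point energy and enthalpy harmonic.

That treatment yields a 44.0 kcal/mol barrier in free energy (low modes after Grimme, 1 atm) above the reactant at its lowest located minimum at ωB97M-V/def2-TZVP//B3LYP-D3(BJ)/def2-SVP in the gas phase. Then the standard state: the harmonic route gives a 44.4 kcal/mol barrier in free energy (harmonic, 1 M) above the reactant at its lowest located minimum at ωB97M-V/def2-TZVP//B3LYP-D3(BJ)/def2-SVP in the gas phase, and the Grimme route gives a 44.0 kcal/mol barrier in free energy (low modes after Grimme, 1 M) above the reactant at its lowest located minimum at ωB97M-V/def2-TZVP//B3LYP-D3(BJ)/def2-SVP in the gas phase.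

The kinds of energy were also compared at the level of the geometry itself. Going from electronic energy to free energy (harmonic, 1 atm) at B3LYP-D3(BJ)/def2-SVP in the gas phase moves the barrier, counted from the reactant at its lowest located minimum, by 0.9 kcal/mol, which counts as about the same. Going from electronic energy to free energy (low modes after Grimme, 1 atm) at B3LYP-D3(BJ)/def2-SVP in the gas phase lowers the barrier, counted from the reactant at its lowest located minimum, by 1.3 kcal/mol.

Next, keep the structures and change the level. With the saddle point and the minima on both sides kept as optimised at B3LYP-D3(BJ)/def2-SVP, the barrier in electronic energy above the reactant at its lowest located minimum in the gas phase comes to 38.0 kcal/mol at B3LYP-D3(BJ)/def2-SVP, 47.3 kcal/mol at M06-2X/6-31G(d), 40.6 kcal/mol at PBE0-D3(BJ)/def2-TZVP and 45.3 kcal/mol at ωB97M-V/def2-TZVP. Set against the geometry's own level, going from B3LYP-D3(BJ)/def2-SVP to M06-2X/6-31G(d)//B3LYP-D3(BJ)/def2-SVP, in electronic energy in the gas phase, raises the barrier, counted from the reactant at its lowest located minimum, by 9.3 kcal/mol. The second comparison on that basis: going from B3LYP-D3(BJ)/def2-SVP to PBE0-D3(BJ)/def2-TZVP//B3LYP-D3(BJ)/def2-SVP, in electronic energy in the gas phase, raises the barrier, counted from the reactant at its lowest located minimum, by 2.6 kcal/mol.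

Last note, where the step leads. The geometry's own level shows a 13.7 kcal/mol reaction energy in electronic energy between the minima at the two ends of the path at B3LYP-D3(BJ)/def2-SVP in the gas phase. The step has a 12.1 kcal/mol reaction energy in electronic energy between the minima at the two ends of the path at ωB97M-V/def2-TZVP//B3LYP-D3(BJ)/def2-SVP in the gas phase.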